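`N[C@H:6]1[NH:3][C:8](=O)[C@H:7]1N`

Amino groups sit on C6 and on C7 in the step `N[C@H:6]1[NH:3][C:8](=O)[C@H:7]1N>>N/[CH:6]=[CH:7]\N.O=[C:8]=[NH:3]`. What is called its class here: steps of two public data sets, computed anew, whose bonds form, break and change in order between the same elements and in the same pattern as this one's.

What is the reactant? It is `N[C@@H:7]1[C:8](=O)[NH:3][C@@H:6]1N`, a four-membered lactam whose ring runs from C6 to N3, on to C8, on to C7 and back to C6. C8 is the carbonyl carbon of the amide: it is bonded to N3, to C7 and to its oxygen, and it bears nothing else. N3 is the amide nitrogen and bears one hydrogen.

What sits on the two other ring atoms? C6 bears one hydrogen and one amino group, and its ring neighbours are N3 and C7. Two nitrogens therefore stand on this carbon. C7 also bears one hydrogen and one amino group, and its ring neighbours are C6 and the carbonyl carbon C8. Both C6 and C7 are drawn as stereocentres.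

Which bonds change? Two ring bonds break, C7-C8 and C6-N3, and these two share no atom. C6-C7 rises to a double bond. N3-C8 rises to a double bond. At the saddle point the reacting atoms form a ring of four atoms. The amino groups on C6 and C7 stand outside that list of changes, and the carbon-oxygen double bond is drawn double on both sides.

What comes out? Two molecules leave the ring behind. One is `N/[CH:6]=[CH:7]\N`, a diaminoethene with the new double bond between C6 and C7 and its two amino groups drawn on the same side of it. The other is `[NH:3]=[C:8]=O`, isocyanic acid, in which C8 now bears double bonds to N3 and to oxygen.

Both barriers are electronic energies in the gas phase, counted from the minimum at the reactant end of the path, on geometries from B3LYP-D3(BJ)/def2-SVP. The barrier of this step: 29.2 kcal/mol at M06-2X/def2-TZVP; 29.2 kcal/mol at ωB97M-V/def2-TZVP; the move, 0.0 kcal/mol. In its class, 85 steps computed alike, the same change comes to +0.6 kcal/mol in the median and to between -0.3 kcal/mol and +1.7 kcal/mol in eight of ten: this step lies inside that span. What to allow for on a next step of this class computed alike: 1.1 kcal/mol around the barrier at M06-2X/def2-TZVP with the class's median added, as in eight of ten or more of these steps. For this step the sum is 29.8 kcal/mol and the barrier at ωB97M-V/def2-TZVP 29.2 kcal/mol: 0.6 kcal/mol apart, within the allowance; with nothing added the two barriers lie 0.0 kcal/mol apart; this step is one of the 85 steps counted.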